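`FC(F)(F)O/[CH:6]=[CH:1]/[CH:4]=[CH:2]/COC[CH:8]=[CH2:9]`

Start with what sits on the reacting atoms. C6 carries a trifluoromethoxy group and opens a run of four alkene carbons: C6, C1, C4, C2. C2 carries a methylene, then comes the ether oxygen, then a second methylene, and that leads to C8, which is double-bonded to the terminal C9. The reaction as drawn: `FC(F)(F)O/[CH:6]=[CH:1]/[CH:4]=[CH:2]/COC[CH:8]=[CH2:9]>>FC(F)(F)O[C@@H:6]1[CH2:9][C@@H:8]2COC[C@@H:2]2[CH:4]=[CH:1]1`.

As drawn, from left to right, this step is an intramolecular Diels-Alder reaction.

Two bonds form, C2-C8 and C6-C9. C4-C1 rises to a double bond, while C2-C4, C1-C6 and C8-C9 each drop to a single bond. The product has a six-membered carbon ring fused to a five-membered ring holding the ether oxygen. The transition state on this path is cis.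

The forecaster reasoned that the trifluoromethoxy group would neither activate the diene strongly nor match well with an unactivated terminal alkene. The forecaster judged that the vinyl end had no activating group at all. The tether was thought to lower the entropic cost and preorganise the two ends. The forecaster expected no help from the electronics. It expected a barrier typical of an unactivated tethered system. The forecaster also expected a step that runs downhill, with two pi bonds traded for two sigma bonds. It thought the cis ring fusion and the oxygen substituent would temper that slightly.

Time for energies. What follows is electronic energy at ωB97M-V/def2-TZVP on geometries from B3LYP-D3(BJ)/def2-SVP in the gas phase, with each barrier counted from the minimum at the reactant end of the path, wherever nothing else is named. The calculation finds a 21.8 kcal/mol barrier at ωB97M-V/def2-TZVP//B3LYP-D3(BJ)/def2-SVP in the gas phase, in electronic energy, above the minimum at the reactant end of the path. The blind forecast of 24.0 kcal/mol for the barrier in electronic energy above the minimum at the reactant end of the path at ωB97M-V/def2-TZVP//B3LYP-D3(BJ)/def2-SVP in the gas phase came out 2.2 kcal/mol too high.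

Now the kinds of energy, one at a time. Zero-point energy brings a 22.7 kcal/mol barrier at ωB97M-V/def2-TZVP//B3LYP-D3(BJ)/def2-SVP in the gas phase, in electronic energy with zero-point energy, above the minimum at the reactant end of the path. Enthalpy comes next, with a 21.3 kcal/mol barrier at ωB97M-V/def2-TZVP//B3LYP-D3(BJ)/def2-SVP in the gas phase, in enthalpy, above the minimum at the reactant end of the path. Free energy gives a 25.9 kcal/mol barrier at ωB97M-V/def2-TZVP//B3LYP-D3(BJ)/def2-SVP in the gas phase, in free energy (harmonic, 1 atm), above the minimum at the reactant end of the path. The low-mode treatment gives a 24.7 kcal/mol barrier at ωB97M-V/def2-TZVP//B3LYP-D3(BJ)/def2-SVP in the gas phase, in free energy (low modes after Grimme, 1 atm), above the minimum at the reactant end of the path.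

A free energy for dissolved species is referred to a standard state of unit molar concentration. On that footing the harmonic treatment has a 25.9 kcal/mol barrier at ωB97M-V/def2-TZVP//B3LYP-D3(BJ)/def2-SVP in the gas phase, in free energy (harmonic, 1 M), above the minimum at the reactant end of the path. The low-mode treatment has a 24.7 kcal/mol barrier at ωB97M-V/def2-TZVP//B3LYP-D3(BJ)/def2-SVP in the gas phase, in free energy (low modes after Grimme, 1 M), above the minimum at the reactant end of the path.

Same geometries now, other levels. Keeping the structures of the saddle point and of the minima on both sides as B3LYP-D3(BJ)/def2-SVP gave them, the barrier in electronic energy above the minimum at the reactant end of the path in the gas phase is 16.4 kcal/mol at B3LYP-D3(BJ)/def2-SVP, 19.1 kcal/mol at B3LYP-D3(BJ)/def2-TZVP, 21.3 kcal/mol at M06-2X/def2-TZVP, 20.6 kcal/mol at ωB97X-D/def2-SVP and 21.8 kcal/mol at ωB97M-V/def2-TZVP.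

Last, where the step leads. This step closes with a reaction energy of -42.9 kcal/mol at ωB97M-V/def2-TZVP//B3LYP-D3(BJ)/def2-SVP in the gas phase, in electronic energy, between the minima at the two ends of the path. The blind forecast of -36.0 kcal/mol for the reaction energy in electronic energy between the minima at the two ends of the path at ωB97M-V/def2-TZVP//B3LYP-D3(BJ)/def2-SVP in the gas phase came out 6.9 kcal/mol too high.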